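The groups drawn on and beside the reacting atoms are the place to begin in the reaction `COC(=O)[C:8]1=[C:9](OC(F)(F)F)[O:3][C:5](=[O:6])[C:2]1=[O:7]>>COC(=O)[C:8]([C:9](OC(F)(F)F)=[O:3])=[C:2]=[O:7].[C-:5]#[O+:6]`. The reactant, `COC(=O)[C:8]1=[C:9](OC(F)(F)F)[O:3][C:5](=[O:6])[C:2]1=[O:7]`, is a five-membered ring of C8, C9, O3, C5 and C2. A methyl ester group sits on C8 and a trifluoromethoxy group sits on C9, and these two carbons are joined by the one carbon-carbon double bond of the ring. C9 therefore carries two oxygens, the ring oxygen O3 and the oxygen of the trifluoromethoxy group. O3 links C9 to C5. C5 and C2 are both carbonyl carbons, with O6 on C5 and O7 on C2, and they are bonded to each other, so two carbonyl groups stand adjacent in the ring. C8 has two carbonyl carbons as neighbours, C2 in the ring and the ester carbon outside it.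

The step drawn here, read from left to right, is a loss of carbon monoxide from a furan-2,3-dione to an alpha-oxoketene.

Two bonds break in it, O3-C5 and C5-C2. Each pair of atoms bonded in the products is already bonded in the reactant. Both breaking bonds end at C5, so C5 leaves with O6 alone, as carbon monoxide, `[C-:5]#[O+:6]`. The four ring atoms left behind, C8, C9, O3 and C2, form an open chain in the second product, `COC(=O)[C:8](=[C:2]=[O:7])[C:9](=[O:3])OC(F)(F)F`. The remaining changes are changes of bond order. O3-C9, a single bond in the reactant, rises to a double bond. C9 is then a carbonyl carbon that bears the trifluoromethoxy group. C8-C9 drops to a single bond. C2-C8 rises to a double bond. C2 then stands between C8 and O7 as the central carbon of the ketene unit. C5-O6 rises from the double bond of the ring carbonyl group to the triple bond drawn for carbon monoxide. C8 keeps its methyl ester group, and in the open chain it is bonded to three carbons: C2, C9 and the ester carbon. Formal charges appear in carbon monoxide alone, minus on C5 and plus on O6.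

Energies are electronic, at B3LYP-D3(BJ)/def2-SVP in the gas phase, counted from the minimum at the reactant end of the path; how far a bond has come means the share made of its change in Wiberg bond order between the path's two ends. The step has a barrier of 17.0 kcal/mol and a reaction energy of +2.7 kcal/mol. The saddle point in numbers: O3-C5 2.10 Å (bond order 0.21) and C5-C2 1.99 Å (bond order 0.43). On the mean the two breaking bonds have come 64% of their way at the saddle point; the 158 steps of its class computed alike show a median of 69%, eight of ten between 65% and 74%: this step lies at the lower edge of that span, within a point of its end. These steps split at their median reaction energy, +18.8 kcal/mol: the less uphill half has its saddle points at a median of 67%, the other half at 72%: in this class the bonds have come less far at the saddle points of the less uphill steps; this step is of the less uphill half. Its class beside two others computed alike, in the order of their median reaction energies; each gives that median and the median of how far the bonds have come at the saddle points: 166 steps of the kind a 1,3-dipolar cycloaddition of a nitrile ylide to an alkene: -61.9 kcal/mol, 23%; 97 steps of the kind a transfer of two hydrogens from an amine borane to a carbonyl group: -15.3 kcal/mol, 38%; this step's own class, 158 steps: +18.8 kcal/mol, 69%. Of every 100 steps of this step's class 78 have the bond in O3-C5's place further along at the saddle point, 0 the one in C5-C2's place, and in 22 the two are level or no call can be made; in this step O3-C5 is the further along. In this step's class the bonds have come within 5 points of the class's median in eight of ten or more of the steps: so much to allow for on a next step of the class; less far the less uphill that next step is. For steps of this kind the more reliable ωB97M-V/def2-TZVP puts the reaction energy about 7 kcal/mol lower than B3LYP-D3(BJ)/def2-SVP does, which would make it about -4 kcal/mol for this step. In electronic energy the path therefore ends below its start, not above. At ωB97M-V/def2-TZVP the median reaction energy for this step's class would be about +12 kcal/mol in place of +18.8 kcal/mol. At ωB97M-V/def2-TZVP the median reaction energy for the 1,3-dipolar cycloaddition of a nitrile ylide to an alkene would be about -70 kcal/mol in place of -61.9 kcal/mol.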